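The isobutyl member: `CC(C)C[CH2:9][CH2:6][N+:2](C)(C)[O-:3]>>CC(C)C[CH:9]=[CH2:6].C[N:2](C)[OH:3]`

The acetyl(methyl)amino member: `CC(=O)N(C)[CH2:9][CH2:6][N+:2](C)(C)[O-:3]>>CC(=O)N(C)[CH:9]=[CH2:6].C[N:2](C)[OH:3]`

Read from left to right, both reactions drawn here are of one class: each is a Cope elimination.

What stays the same: in both the isobutyl member and the acetyl(methyl)amino member, the reactant is a tertiary amine oxide, with C9 joined to C6 and C6 bonded to N2. N2 carries two methyl groups and O3; it bears the formal plus charge, and O3 bears the formal minus charge. H9 is bonded to C9. The bond changes are shared too: H9-O3 forms, H9-C9 breaks, C6-N2 breaks, and C9-C6 rises to a double bond.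

The one thing changed is the group on C9. In the isobutyl member it is an isobutyl group, attached through its methylene carbon. In the acetyl(methyl)amino member it is an acetyl(methyl)amino group, attached through its nitrogen, which also carries a methyl group and an acetyl group. C9 is a reacting atom, so the changed group stands directly on one, with C6 next to it.

Each reaction gives two products. One is a terminal alkene with the changed group on C9 and C6 as its methylene end: `[CH2:6]=[CH:9]CC(C)C` for the isobutyl member, `[CH2:6]=[CH:9]N(C)C(C)=O` for the acetyl(methyl)amino member. The other, from both, is dimethylhydroxylamine, `C[N:2](C)[OH:3]`, with the former H9 on O3.

Every barrier below is computed at B3LYP-D3(BJ)/def2-SVP in the gas phase; gaps of 1.0 kcal/mol or less are left uncalled; for either member a barrier is the height above the reactant at its lowest located minimum; the geometries come from B3LYP-D3(BJ)/def2-SVP for both kinds of energy, the harmonic frequencies from the same level; for the free energies every molecule counts as an ideal gas at 1 atm and 298.15 K.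

The barriers in electronic energy are 18.9 kcal/mol for the isobutyl member and 22.4 kcal/mol for the acetyl(methyl)amino member: the isobutyl member has the lower barrier, by 3.5 kcal/mol.

In free energy one finds a barrier of 14.9 kcal/mol for the isobutyl member and of 16.7 kcal/mol for the acetyl(methyl)amino member; the gap is 1.8 kcal/mol, and the lower barrier is the isobutyl member's.

From electronic energy to free energy the isobutyl member's barrier moves by -4.0 kcal/mol and the acetyl(methyl)amino member's by -5.7 kcal/mol; with its sign, as the acetyl(methyl)amino member's barrier less the isobutyl member's, the gap reads +3.5 kcal/mol and then +1.8 kcal/mol: a move of 1.7 kcal/mol.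

Over 65 counted pairs, made of 82 reactions of this class, barriers move by 4.5 kcal/mol in the median, gaps by 0.9 kcal/mol, each taken without its sign; in eight of ten pairs the gap moves by 1.5 kcal/mol at most; of the 57 pairs whose gap is called in electronic energy, the order in free energy is the same in 46, the reverse in none and too close to call in 11; the class's count takes in this pair too.

If a further pair of this class is in question, the gap in free energy is usually found within 1.5 kcal/mol of the gap in electronic energy; a single barrier is another matter: its median move, 4.5 kcal/mol, is at least twice the gap's, 0.9 kcal/mol; what is counted is what the change of the kind of energy does to a pair's gap, not the error of the harmonic treatment.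

The gap of this pair moves by 1.7 kcal/mol, which lies beyond the 1.5 kcal/mol that covers eight cases of ten; the order of the two holds, with the isobutyl member the lower in electronic energy as in free energy.

How often such an estimate holds was counted on some computed cases of the class; for further cases it may hold less often.

Outside that comparison, on the same geometries, the more reliable ωB97M-V/def2-TZVP gives electronic barriers of 28.8 kcal/mol for the isobutyl member and 30.0 kcal/mol for the acetyl(methyl)amino member. In free energy, by the same corrections as above, they become 24.8 kcal/mol for the isobutyl member and 24.3 kcal/mol for the acetyl(methyl)amino member, so there the two barriers are too close to rank.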